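`c1cncc([C@H:9]2[N:3]=[CH:2][CH2:4]2)c1`

The one bond that has to be broken is C4-C9, the ring bond between the methylene carbon and the carbon that bears the pyridine ring, and no bond forms between atoms that were apart. The other changes are changes of order along the chain of atoms that remains: C4-C2 rises to a double bond, N3-C9 rises to a double bond, and C2-N3 drops to a single bond. The reactant is `C1=N[C@H](c2cccnc2)C1`, a four-membered ring of three carbons and one nitrogen, attached to a pyridine ring. With its reacting atoms labelled it reads `c1cncc([C@H:9]2[N:3]=[CH:2][CH2:4]2)c1`. Going round the ring from nitrogen, N3 is doubly bonded to C2, C2 carries one hydrogen and is joined to C4, C4 carries two hydrogens and is joined to C9, and C9 closes the ring back to N3. C9 is the saturated ring carbon next to nitrogen and a stereocentre as drawn; it carries one hydrogen and the pyridine ring, which is attached through the carbon meta to the pyridine nitrogen. C2 and C4 carry hydrogens alone, and N3 carries no group. The product, `C=C/N=C/c1cccnc1`, or `c1cncc(/[CH:9]=[N:3]/[CH:2]=[CH2:4])c1` with labels, is an isomer of the reactant: an open chain that runs C4, C2, N3, C9. C4 is now a terminal methylene end with its two hydrogens, C2 keeps its one hydrogen, and N3 stands between two carbons. C9 is the far end of the chain, and it keeps its hydrogen and the pyridine ring. The structure is drawn with C2 and the pyridine ring trans across the double bond at C9.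

This reaction's class has a card, which rests on 46 reactions of our own computing; each is, as drawn, a four-electron ring opening of a 1-azetine, and has a path that joins its two ends; all of them are computed here along the path that forms the new carbon-nitrogen double bond in the (E) form, and start from a 1-azetine with a group at position 4, the saturated carbon on nitrogen. A barrier counts from the minimum at the reactant end of the path; all energies are electronic, at ωB97M-V/def2-TZVP//B3LYP-D3(BJ)/def2-SVP in the gas phase. On the card the middle eight tenths of the barriers run from 26.7 kcal/mol to 34.4 kcal/mol, around a median of 30.6 kcal/mol. How far such an estimate carries, the members show: left out in turn and given the median of the others, they are missed by 2.3 kcal/mol on the mean; for 59% of them the estimate lies within two kcal/mol. For this reaction the estimate, the median of the other members, is 30.6 kcal/mol. Its calculated barrier is 30.0 kcal/mol. Among the card's barriers this one lies inside the span that holds eight of ten. The estimate came out 0.6 kcal/mol too high, a miss smaller than the card's mean error of 2.3 kcal/mol. At the saddle point, C4-C9 measures 2.06 Å to 2.11 Å in eight of ten of the card's reactions, 2.09 Å by the card's estimate and 2.09 Å in the calculation. The saddle point is central, judged by how far the bond changes have come.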